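Notes to self on this one, reading the structures before anything else.

The ring is `[cH:11]1[cH:5][n:1][n:3][cH:7][n:6]1` and the alkene is `[CH2:4]=[CH:2]OC(C)=O`. In the ring, C7 stands between two nitrogens, N3 and N6, while C5 has N1 on one side and C11 on the other. On the alkene, C2 carries the acetoxy group through its oxygen, and C4 is the bare methylene end. The whole step as drawn: `[cH:11]1[cH:5][n:1][n:3][cH:7][n:6]1.CC(=O)O[CH:2]=[CH2:4]>>CC(=O)O[C@@H:2]1[C@H:5]2[CH:11]=[N:6][C@H:7]([N:3]=[N:1]2)[CH2:4]1`.

As drawn, from left to right, this step is a Diels-Alder reaction of an azine with an alkene.

Reading the drawing atom by atom: C5-C2 and C7-C4 are the two bonds that form. C5 and C7 end up as bridgeheads joined by three bridges, N1-N3, C11-N6 and C2-C4, and any two of these bridges make a six-membered ring. N1-N3 rises to a double bond, and so does C11-N6. C5-N1, N3-C7, C11-C5, C7-N6 and C2-C4 each drop to a single bond. The acetoxy group stays on C2 throughout.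

Next comes what the forecaster reasoned from the structures alone. The forecaster reasoned that the nitrogen-rich ring would take electrons from the alkene. The forecaster argued that the oxygen of the acetoxy group would make C4 the nucleophilic end of the double bond. It thought that positive character would build up at C2. It judged that C7 would be the most electron-deficient carbon of the ring, since that carbon has two nitrogen neighbours. The forecaster concluded that C4 would attack C7. On that pairing C7-C4 should change before C5-C2, with C5-C2 closing later along the same path. The forecaster expected one stage with no discrete intermediate, since it judged donor and acceptor moderate in strength. It pictured the charge at C2 being drawn toward C5 so that the second bond could follow continuously. The transition state should lie roughly midway between the two ends. The forecaster expected the cost of giving up the ring's pi system to be offset by the low-lying empty orbitals of the ring and by the donor on the alkene, and it put a figure on the barrier from that balance.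

Now the path itself. Energies are given in electronic energy at B3LYP-D3(BJ)/def2-SVP in the gas phase, unless something else is named, and a barrier is counted from the complex of the two partners. And by bond order is meant the Wiberg bond order in the IAO basis.

Take the two carbon pairs that are to bond: at 1% of the stretch of the path in which the bonds change the electronic energy at B3LYP-D3(BJ)/def2-SVP in the gas phase is 9.3 kcal/mol above the complex of the two partners, with C5-C2 at 2.71 Å (bond order 0.04), C7-C4 at 2.57 Å (0.06).

The same two carbon pairs are what to look at next: at 50% of that stretch the energy is 24.5 kcal/mol, with C5-C2 at 2.26 Å (bond order 0.32), C7-C4 at 2.03 Å (0.45).

At 50% of that stretch the path is not yet at its end: the energy there lies 31.5 kcal/mol above the minimum at the product end of the path. The calculation gives a reaction energy of -7.0 kcal/mol in electronic energy between the minima at the two ends of the path at B3LYP-D3(BJ)/def2-SVP in the gas phase.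

Where does the transition state lie? The transition state lies at 52% of the stretch of the path in which the bonds change. The blind forecast that the transition state would be central holds: judged by how far the bond changes have come, the transition state is central.

How high is that saddle point? The climb comes out as a 24.5 kcal/mol barrier in electronic energy above the complex of the two partners at B3LYP-D3(BJ)/def2-SVP in the gas phase. Beside it stands a 26.1 kcal/mol barrier in electronic energy above the complex of the two partners at ωB97M-V/def2-TZVP//B3LYP-D3(BJ)/def2-SVP in the gas phase. The blind forecast of 22.0 kcal/mol for the barrier in electronic energy above the complex of the two partners at B3LYP-D3(BJ)/def2-SVP in the gas phase came out 2.5 kcal/mol too low.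

Does the path have one stage or two? The blind forecast that the path would run in one stage holds: the path runs in one stage.

And which of the two new bonds changes before the other? The forecast that C7-C4 would change before C5-C2 along the path has the numbers leaning in its favour: they put C7-C4 ahead, though not by enough on every measure for a firm call. With the geometries unchanged, a better level, ωB97M-V/def2-TZVP, gives this step a reaction energy of -13.2 kcal/mol.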